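`CCC[C@H:1]1[CH2:3][C:8](=O)[CH2:5]1`

Consider a ring of four carbon atoms that carries one carbonyl group and one propyl group. The propyl group stands on C1, which also bears one hydrogen and has no bond to the carbonyl carbon C8. The two remaining ring atoms, C3 and C5, are methylene groups, and each of them is bonded to both C1 and C8. The carbonyl oxygen is bonded to C8 alone, and the molecule holds no other heteroatom. The reaction as drawn is `CCC[C@H:1]1[CH2:3][C:8](=O)[CH2:5]1>>CCC[CH:1]=[CH2:5].O=[C:8]=[CH2:3]`. One cyclic molecule goes to two open-chain molecules. Reading the two sides atom by atom, the bonds C3-C1 and C5-C8 break, and these two bonds share no atom. That cuts the ring into two pairs of carbons. C3 stays bonded to C8, and this pair keeps the oxygen: it is ketene, with a methylene end at C3 and two double bonds at C8, one to C3 and one to oxygen. C1 stays bonded to C5, and this pair keeps the propyl group: it is a terminal alkene, with the propyl group on C1 and a methylene end at C5. So C3-C8 rises to a double bond, and C1-C5 rises to a double bond. No hydrogen passes from one fragment to the other, and the carbon chain of the propyl group takes no part in the bond changes. How high is the barrier to this cleavage of the ring?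

No structure was relaxed in a solvent: each number there rests on single points at the gas-phase geometries and is set against the gas phase; energies are electronic, at B3LYP-D3(BJ)/def2-SVP, the barrier counted from the minimum at the reactant end of the path; 0.5 kcal/mol or less counts as about the same. The calculation finds for this cleavage a barrier of 45.3 kcal/mol in the gas phase. Acetonitrile lowers the barrier by 2.8 kcal/mol in the conductor-like model and lowers it by 1.8 kcal/mol in SMD. Toluene lowers the barrier by 1.4 kcal/mol in the conductor-like model and lowers it by 0.1 kcal/mol in SMD: the second counts as about the same as in the gas phase. Of the two solvents in the conductor-like model, acetonitrile gives the lower barrier, by 1.4 kcal/mol. The charges are IAO charges. The labelled atoms are the ring carbons C1, C3, C5 and C8 as drawn, and at them the bonds C3-C1 and C5-C8 break and the bonds C3-C8 and C1-C5 each rise to a double bond. The labelled atoms bear about as much charge, whatever its sign, at the transition state as at the reactant end of the path. In every 100 steps computed alike whose labelled atoms bear about as much charge, signs aside, at the transition state, acetonitrile in the conductor-like model lowers the barrier in 51, raises it in 16 and leaves it about the same in 33: this step belongs to the 51 with the lower barrier; in SMD acetonitrile lowers this step's barrier.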